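Any answer here opens on the bonds made and lost in `[CoH:4]<-1(<-[CH2:6]=[CH:5]1Cc1cc(OC)c(OC(/C=C/c2ccc(Cl)cc2Cl)=O)cc1)(<-[P:2](C)(C)c1ccccc1)(<-[C-]#[O+])<-[C-:3]#[O+]>>[Co:4]([CH2:6][CH2:5]Cc1cc(OC)c(OC(=O)/C=C/c2ccc(cc2Cl)Cl)cc1)(<-[P:2](c1ccccc1)(C)C)(<-[C-]#[O+])<-[C-:3]#[O+]`. C5-H4 forms, and Co4-H4 and Co4-C5 pass into an agostic contact. The step is a hydride shift from cobalt to the inner carbon of a bound alkene. The metal centre is cobalt, Co4, and the drawing puts on it the hydrogen H4 and the side-on alkene C5-C6. That alkene is the tail of an allyl arm on a benzene ring, and the ring also bears a methoxy group and a cinnamate ester ending in a dichlorophenyl group. The ligands on Co4 at the start include dimethylphenylphosphine and two carbon monoxide ligands. C3 is the carbon of one carbonyl. The moving atoms are H4, C5 and C6, with Co4 as their anchor, and the ring and the ester lie away from the change. In the end drawing C6 alone holds a drawn bond to Co4, and the arm is a saturated alkyl group. A neural network potential named OrbMol v2 produced the energies and structures; OrbMol v2 aims to copy ωB97M-V/def2-TZVPD, and a small network trained at this level on similar steps corrected both geometries and energies.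

The drawing leaves several matters open. How does the alkene lie against the bond from the metal to its hydrogen? At the start the alkene lies across the line from Co4 to H4, and at the saddle point it is still partly turned. Where does the phosphine stand relative to the moving hydrogen? At the start P2 stands beside H4 on Co4, and at the end it still stands beside H4. How many ligand arrangements entered the work? One arrangement of the ligands was computed. Did other parts of the molecule get a trial? No other reactive group of the molecule was tested. Which spin state holds? The complex was computed as a singlet throughout. Does the hydrogen leave the metal fully once the step is over? The drawing omits it, but at the end H4 and C5 are still held by Co4, an agostic contact.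

Now the shape at the three points, taken from the moving hydrogen outward. C5-H4 runs from 1.66 Å in the transition structure to 1.17 Å after the step. Co4-H4 goes from 1.47 Å before the step to 1.49 Å in the transition structure and to 1.70 Å after the step. Before the step Co4-C5 is 2.06 Å, at the transition state 2.10 Å, after the step 2.19 Å. The alkene carbons come next. C5-C6 reads 1.41 Å at the transition state, against 1.40 Å before the step and 1.50 Å after the step. At the saddle point Co4-C6 is 2.04 Å, after the step 1.95 Å. Two angles describe the saddle point itself. At the saddle point the angle C6-Co4-H4 comes to 87°, and at the saddle point the angle Co4-H4-C5 comes to 83°. One carbonyl serves as a spectator reading on the metal. Co4-C3 is 1.80 Å before the step, 1.78 Å at the transition state and 1.77 Å after the step.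

The energies complete the answer. Numbers mean gas-phase electronic energy, measured from the first minimum. The complex makes a climb of 8.3 kcal/mol to the saddle point. The barrier comes from a single starting conformer. End minus start comes to -0.6 kcal/mol, and the two count as level. Electronic energies include no zero-point energy, while a hydrogen moves in this step. Which carbon ends on cobalt was set by the drawing and not found by the calculation.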